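In the reaction `CC1=C(C(=O)C(=C(C1=O)CC[C@:8](C)([O:6][C:9](C)=[O:7])[CH2:5]CC[C@@H](C(=O)OC)C)C)C>>O(C(=O)[C@H](CC/[CH:5]=[C:8](\CCC1=C(C)C(=O)C(=C(C)C1=O)C)C)C)C.C[C:9]([OH:7])=[O:6]`, C8 carries a methyl group, the acetate oxygen O6 and a two-carbon chain attached to a ring with two carbonyl groups. C5, the neighbour of C8, is a methylene carbon that holds H5 and belongs to a chain bearing a methyl ester group. O6 is bonded to the acetyl carbon C9, and the carbonyl oxygen on C9 is O7. As drawn, C8-O6 breaks, C5-H5 breaks and O7-H5 forms. C5-C8 becomes double, O6-C9 becomes a double bond, and C9-O7 becomes single. As drawn, the step is a loss of acetic acid from an acetate.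

How long are the bonds that form and break at the saddle point, and does H5 stand nearer to C5 or to O7 there? For the two bonds that break, the calculation shows C8-O6 at 1.47 Å at the path's reactant end and C5-H5 measuring 1.09 Å at the reactant end of the path. The saddle point shows lengths of 1.44 Å for O7-H5 and 2.26 Å for C8-O6 and 1.24 Å for C5-H5. The bond that forms has its reference in O7-H5 measuring 0.98 Å at the end of the path.

How much bonding do these three contacts carry? Here, GFN2-xTB provided the bond orders, of Wiberg's kind. The three contacts show a bond order of 0.17 for C8-O6 in the transition structure, a bond order of 0.54 for C5-H5 and a bond order of 0.26 for O7-H5. And the bonds around C9, with the bond between the two alkene carbons beside them? The two carbon-oxygen bonds at C9 carry a bond order of 1.51 for O6-C9 and a bond order of 1.42 for C9-O7, and the carbon-carbon bond shows a bond order of 1.33 for C5-C8.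

Now the energies. A neural network potential named OrbMol v2 gave structures and energies. The potential aims to copy ωB97M-V/def2-TZVPD. A small network taught on related steps at the potential's target DFT level corrected the electronic energies. For the energies, counting starts at the path's first minimum, in gas-phase electronic energy. How high is the saddle point? This step has a 42.6 kcal/mol barrier. Where does the step finish? The two sides are set apart by an energy change of 8.7 kcal/mol from start to end of the path, where the products lie together as one complex. The barrier comes from a single starting conformer. Electronic energies contain no zero-point energy, while a hydrogen moves in this step.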